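`O=C(C(F)(F)F)[C@H:5]1[CH:1]=[CH:3][CH2:7][N:8]=[N:2]1>>O=C(C(F)(F)F)/[CH:5]=[CH:1]\[CH:3]=[CH2:7].[N:8]#[N:2]`

`c1cc([C@@H:5]2[CH:1]=[CH:3][CH2:7][N:8]=[N:2]2)co1>>c1cc(/[CH:5]=[CH:1]\[CH:3]=[CH2:7])co1.[N:2]#[N:8]`

The two reactions shown share their class: either one, taken from left to right as drawn, is a retro-Diels-Alder loss of dinitrogen from a 3,6-dihydropyridazine to a diene.

Common to both reactions is the ring on the left-hand side: six atoms linked in the sequence C5, C1, C3, C7, N8, N2 and back to C5. On the right-hand side of each stand two separate molecules: an open-chain diene with the carbon chain C5, C1, C3, C7, and dinitrogen, made up of N8 and N2. Two bonds break in both members: C5-N2 and C7-N8. C5-C1 and C3-C7 each rise to a double bond, and C1-C3 drops to a single bond. N8-N2, drawn double on the left-hand side, is a triple bond on the right-hand side. The one group that is changed stands on C5: the trifluoroacetyl member has a trifluoroacetyl group there, the 3-furyl member a 3-furyl group. On the left-hand side the group is attached directly to C5, a ring carbon that also carries one hydrogen and is one of the atoms whose bonds change. On the right-hand side it is attached to C5 as well, now the terminal carbon of the diene, at the opposite end of the chain from the methylene carbon C7. The carbonyl carbon of the trifluoroacetyl group is the atom joined to C5, and the 3-furyl group joins C5 through a carbon of its ring.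

In the solvent model no structure is relaxed again: reactants and products stand as optimised in the gas phase; two reaction energies within 1.0 kcal/mol of each other are too close to call; otherwise the more negative one is named as the lower; what is compared throughout is the electronic reaction energy at B3LYP-D3(BJ)/def2-SVP; a reaction energy is, for both members, the difference between the separate, relaxed molecules of the two sides, left-hand side subtracted from right-hand side.

The trifluoroacetyl member's reaction energy in the gas phase amounts to -38.1 kcal/mol, the 3-furyl member's to -36.5 kcal/mol, so that the trifluoroacetyl member lies 1.6 kcal/mol lower.

In a conductor-like polarizable continuum model of acetonitrile the trifluoroacetyl member shows a reaction energy of -36.2 kcal/mol, the 3-furyl member one of -33.8 kcal/mol, so that the trifluoroacetyl member lies 2.4 kcal/mol lower.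

Subtracting the trifluoroacetyl member's reaction energy from the 3-furyl member's gives the energy of a formal exchange: the 3-furyl member's reaction forwards, the trifluoroacetyl member's backwards.

Between the gas phase and the conductor-like model of acetonitrile the shifts in reaction energy are +1.9 kcal/mol for the trifluoroacetyl member, +2.7 kcal/mol for the 3-furyl member: the difference goes from +1.6 kcal/mol to +2.4 kcal/mol, a change of 0.8 kcal/mol.

For this class the count runs over 315 pairs, which draw on 253 reactions: one reaction energy shifts by 3.2 kcal/mol and a pair's difference by 0.4 kcal/mol (median sizes); in eight pairs out of ten the difference changes by 0.8 kcal/mol at most; of 240 pairs with a lower member in the gas phase, that member is still the lower in the conductor-like model of acetonitrile in 221, the other one in 1, and the call is too close in 18; this pair was itself counted.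

If a further pair from the class is to be judged, carry the difference in the gas phase over unchanged; eight times out of ten the difference in the conductor-like model of acetonitrile lies within 0.8 kcal/mol of that; the lower member stays the lower in 221 of 240 pairs that can be ranked; the 0.4 kcal/mol of a difference compares with 3.2 kcal/mol for a reaction energy on its own: at least double; what is measured is the change of medium, not the error of the continuum model.

Held against that rule, this pair's difference changes by 0.8 kcal/mol, within the rule's 0.8 kcal/mol; in the gas phase as in the conductor-like model of acetonitrile, the lower reaction energy belongs to the trifluoroacetyl member.

How often such an estimate holds was counted on some computed cases of the class; for further cases it may hold less often.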